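The bonds that must change are read from the reaction as drawn, `CS[C:3](=[S:4])[O:6][c:9]1ccccc1>>CS[C:3]([S:4][c:9]1ccccc1)=[O:6]`: C9-S4 forms and C9-O6 breaks. The phenyl ring moves its point of attachment from O6 to S4. C9 is the ring carbon that carries O6 on the left and S4 on the right. In the same step, C3-S4 drops to a single bond and O6-C3 rises to a double bond. The second sulfur, with its methyl group, stays on C3 on both sides of the arrow. As drawn, from left to right, this step is a 1,3 shift of an aryl group from oxygen to sulfur in O-aryl thiono compounds.

How high is the saddle point between these two structures? What becomes of that height when the bare electronic energy gives way to other kinds of energy? From where is the height counted, and where does the step lead?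

A height needs a convention. Unless the sentence names something else, read every energy as electronic energy at ωB97M-V/def2-TZVP on geometries from B3LYP-D3(BJ)/def2-SVP in the gas phase and every barrier as measured from the reactant at its lowest located minimum. The bare electronic energy gives the step a barrier that comes to 41.9 kcal/mol in electronic energy above the reactant at its lowest located minimum at ωB97M-V/def2-TZVP//B3LYP-D3(BJ)/def2-SVP in the gas phase. The next kind of energy brings in the zero-point vibrations, and the step then carries a barrier that comes to 40.1 kcal/mol in electronic energy with zero-point energy above the reactant at its lowest located minimum at ωB97M-V/def2-TZVP//B3LYP-D3(BJ)/def2-SVP in the gas phase. Going from electronic energy to electronic energy with zero-point energy at B3LYP-D3(BJ)/def2-SVP in the gas phase lowers the barrier, counted from the reactant at its lowest located minimum, by 1.8 kcal/mol. The enthalpy of activation is the difference in enthalpy between the transition state and the reactant at its minimum. The step then carries a barrier that comes to 40.1 kcal/mol in enthalpy above the reactant at its lowest located minimum at ωB97M-V/def2-TZVP//B3LYP-D3(BJ)/def2-SVP in the gas phase. Going from electronic energy to enthalpy at B3LYP-D3(BJ)/def2-SVP in the gas phase lowers the barrier, counted from the reactant at its lowest located minimum, by 1.8 kcal/mol. Free energy is next, and the step carries a barrier that comes to 41.0 kcal/mol in free energy (harmonic, 1 atm) above the reactant at its lowest located minimum at ωB97M-V/def2-TZVP//B3LYP-D3(BJ)/def2-SVP in the gas phase. Going from electronic energy to free energy (harmonic, 1 atm) at B3LYP-D3(BJ)/def2-SVP in the gas phase moves the barrier, counted from the reactant at its lowest located minimum, by 0.9 kcal/mol: the two values count as about the same. The treatment of low modes is a setting of its own, and the calculation places the step at a barrier that comes to 40.4 kcal/mol in free energy (low modes after Grimme, 1 atm) above the reactant at its lowest located minimum at ωB97M-V/def2-TZVP//B3LYP-D3(BJ)/def2-SVP in the gas phase. Going from electronic energy to free energy (low modes after Grimme, 1 atm) at B3LYP-D3(BJ)/def2-SVP in the gas phase lowers the barrier, counted from the reactant at its lowest located minimum, by 1.5 kcal/mol. The standard state is the remaining setting, and the step carries a barrier that comes to 41.0 kcal/mol in free energy (harmonic, 1 M) above the reactant at its lowest located minimum at ωB97M-V/def2-TZVP//B3LYP-D3(BJ)/def2-SVP in the gas phase and a barrier that comes to 40.4 kcal/mol in free energy (low modes after Grimme, 1 M) above the reactant at its lowest located minimum at ωB97M-V/def2-TZVP//B3LYP-D3(BJ)/def2-SVP in the gas phase.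

The step starts from a single molecule. The path itself offers a starting point of its own, with a barrier that comes to 41.9 kcal/mol in electronic energy above the minimum at the reactant end of the path at ωB97M-V/def2-TZVP//B3LYP-D3(BJ)/def2-SVP in the gas phase.

Where does the step lead? The path ends with a reaction energy of -14.7 kcal/mol in electronic energy between the minima at the two ends of the path at ωB97M-V/def2-TZVP//B3LYP-D3(BJ)/def2-SVP in the gas phase. The calculation also finds a reaction energy of -13.2 kcal/mol in electronic energy between the minima at the two ends of the path at B3LYP-D3(BJ)/def2-SVP in the gas phase.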